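`CC[N+:3](=[CH2:2])[O-:6].C[C:5](C1OCCO1)=[CH2:8]`

The ring in question runs through N3, C2, C8, C5 and O6 of the product in `CC[N+:3](=[CH2:2])[O-:6].C[C:5](C1OCCO1)=[CH2:8]>>CC[N:3]1[CH2:2][CH2:8][C@:5](C)(C2OCCO2)[O:6]1`. The step drawn here, read from left to right, is a 1,3-dipolar cycloaddition of a nitrone to an alkene. Partner A is `[CH2:2]=[N+:3]([O-:6])CC`, which bears C2, N3 and O6, and partner B is `[CH2:8]=[C:5](C)C1OCCO1`, which bears C5 and C8. Reading the drawing, C2-C8 forms and O6-C5 forms, so two new bonds close the ring. C2-N3 drops to a single bond, and C8-C5 drops to a single bond. N3 bears the ethyl group and a formal positive charge, and O6 bears a formal negative charge. C2 and C8 are both methylene ends. C5 carries a methyl group and a ring of three carbons and two oxygens, attached through the carbon that stands between those two oxygens.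

The transition state studied is endo, and its reacting atoms form a ring of five atoms. How long are the new bonds at this saddle point? The optimised structure has 2.15 Å for C2-C8 and 2.15 Å for O6-C5 at the transition state. The closed ring has C2-C8 measuring 1.54 Å at the product end of the path and O6-C5 measuring 1.45 Å.

By bond order is meant the Wiberg bond order in the IAO basis, by charge the IAO charge, at B3LYP-D3(BJ)/def2-SVP. How far has each new bond come at the saddle point? In the calculation, C2-C8 has made 41% of its change in bond order at the transition state, and O6-C5 has made 33% of its change in bond order. In absolute terms, the bond order of O6-C5 at the transition state, 0.30, is smaller than that of C2-C8, 0.41. Within the partners, the same structure has a C2-N3 bond order of 1.37 at the transition state, a C8-C5 bond order of 1.50 and an N3-O6 bond order of 1.21. Does either partner give electrons to the other? The saddle point carries a net charge of 0.00 e on partner A at the transition state and a net charge of 0.00 e on partner B at the transition state.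

Where between reactant and product does this structure lie? On average the two forming bonds stand at 37% of their change in bond order at the transition state, and this is an early transition state. Does an intermediate interrupt the route? In the computed profile, the path has a single stage.

How high is the climb? Unless something else is named, barriers are counted from the complex of the two partners and given in electronic energy, in the gas phase, at ωB97M-V/def2-TZVP//B3LYP-D3(BJ)/def2-SVP. Across the functionals tried, the barrier in electronic energy above the complex of the two partners in the gas phase, always with the saddle point and the minima on both sides as optimised at B3LYP-D3(BJ)/def2-SVP, comes to 13.8 kcal/mol at B3LYP-D3(BJ)/def2-SVP, 15.2 kcal/mol at B3LYP/6-31G(d), 18.8 kcal/mol at M06-2X/def2-TZVP, 19.4 kcal/mol at ωB97X-D/def2-TZVP and 17.5 kcal/mol at ωB97M-V/def2-TZVP. Where does the step end? The computed path closes with a reaction energy of -30.6 kcal/mol between the minima at the two ends of the path, in electronic energy at ωB97M-V/def2-TZVP//B3LYP-D3(BJ)/def2-SVP in the gas phase.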